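Start with what the drawing of `CO[C@@H]1[C@@H](C#N)[C@@H:3]2[N:6]=[N:1][C@H:7]1[CH:8]=[N:5]2` shows around the reacting atoms. C3 and C7 are the two bridgeheads of a bicyclic cage. Three bridges join them: the azo pair N1 and N6, the pair N5 and C8, and a two-carbon bridge. In that last bridge the carbon next to C3 carries the cyano group, and the carbon next to C7 carries the methoxy group. Each bridgehead therefore has one substituted carbon as its direct neighbour, and each is also attached to one azo nitrogen.

The step expels the azo bridge. C7-N1 breaks and N6-C3 breaks, and the two nitrogens leave as `N#N`. What stays is the six-membered ring `CO[C@@H]1[C@@H](C#N)[CH:3]=[N:5][CH:8]=[CH:7]1`. In it C7-C8 rises to a double bond, C3-N5 rises to a double bond, and N5-C8 drops to a single bond. The two substituted carbons keep their groups and their four single bonds. The whole step reads `CO[C@@H]1[C@@H](C#N)[C@@H:3]2[N:6]=[N:1][C@H:7]1[CH:8]=[N:5]2>>CO[C@@H]1[C@@H](C#N)[CH:3]=[N:5][CH:8]=[CH:7]1.[N:1]#[N:6]`.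

How high is the saddle point for this loss of nitrogen? And which number is meant when somebody quotes the barrier? A convention comes before any value: energies are given in electronic energy at ωB97M-V/def2-TZVP//B3LYP-D3(BJ)/def2-SVP in the gas phase, unless something else is named, and a barrier is counted from the reactant at its lowest located minimum.

For the bare climb the calculation gives a 10.7 kcal/mol barrier in electronic energy above the reactant at its lowest located minimum at ωB97M-V/def2-TZVP//B3LYP-D3(BJ)/def2-SVP in the gas phase. That is the same saddle point and the same starting minimum that all the following figures describe; only the bookkeeping differs.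

What does the vibrational ground level do to it? According to the calculation, going from electronic energy to electronic energy with zero-point energy lowers the barrier by 1.9 kcal/mol. With thermal terms included, the calculation gives a 9.0 kcal/mol barrier in enthalpy above the reactant at its lowest located minimum at ωB97M-V/def2-TZVP//B3LYP-D3(BJ)/def2-SVP in the gas phase.

Next comes the quantity that a rate depends on, for which the calculation gives an 8.2 kcal/mol barrier in free energy (harmonic, 1 atm) above the reactant at its lowest located minimum at ωB97M-V/def2-TZVP//B3LYP-D3(BJ)/def2-SVP in the gas phase.

That figure treats every vibration as a harmonic oscillator. The treatment after Grimme instead places the entropy of each vibration between that of a harmonic oscillator and that of a free rotor, closer to the rotor the softer the vibration is, while zero-point energy and enthalpy stay harmonic. Handled this way, the calculation gives an 8.5 kcal/mol barrier in free energy (low modes after Grimme, 1 atm) above the reactant at its lowest located minimum at ωB97M-V/def2-TZVP//B3LYP-D3(BJ)/def2-SVP in the gas phase.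

What remains is the standard state. With the other standard state and the same handling of soft vibrations, the calculation gives an 8.5 kcal/mol barrier in free energy (low modes after Grimme, 1 M) above the reactant at its lowest located minimum at ωB97M-V/def2-TZVP//B3LYP-D3(BJ)/def2-SVP in the gas phase.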